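Which bonds have to be made and broken in `CC(=O)[CH:3]=[N+:6]=[N-:2].CS(=O)(=O)/[N:5]=[CH:7]/C>>CC(=O)[C@@H:3]1[N:6]=[N:2][N:5](S(C)(=O)=O)[C@@H:7]1C`?

As drawn, from left to right, this step is a 1,3-dipolar cycloaddition of a diazo compound to an imine.

Two bonds form: C3-C7 and N2-N5. No bond breaks outright. C3-N6 drops to a single bond, and C7-N5 drops to a single bond. N6-N2 is drawn as a double bond on both sides of the arrow.

Which atoms does each molecule bring? The diazo compound brings the chain C3, N6, N2. C3 is double-bonded to N6, and N6 is double-bonded to N2. N6, the central atom of the chain, has a formal positive charge, and N2, the terminal atom, has a formal negative charge. The imine brings C7 and N5, joined by a double bond. Each new bond links one molecule to the other: C3 of the diazo compound to C7 of the imine, and N2 of the diazo compound to N5 of the imine.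

What sits at these atoms? C3 carries one hydrogen and an acetyl group, bonded through its carbonyl carbon. C7 carries one hydrogen and a methyl group. N5 carries a methanesulfonyl group, bonded through sulfur. N6 and N2 carry no substituent.

What is new in the product? It has a ring of five atoms, running C3, N6, N2, N5, C7 and closing back to C3. C3 now bears its hydrogen, the acetyl group, N6 and C7. C7 now bears its hydrogen, the methyl group, N5 and C3. N5 now has single bonds to N2, C7 and sulfur. C3 and C7 are both stereocentres, and the product is drawn with no formal charges.

Counted from the separated molecules; in this class two molecules meet at the saddle point; all at B3LYP-D3(BJ)/def2-SVP in the gas phase, the geometries and harmonic frequencies too.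

The energy that vibrations keep at absolute zero, the zero-point energy, differs between starting point and saddle point: that difference is added.

A correction of +1.6 kcal/mol leads from 11.4 kcal/mol in electronic energy to 13.0 kcal/mol with zero-point energy.

54 reactions counted for the class: a median correction of +1.7 kcal/mol, four in five between +1.2 kcal/mol and +2.1 kcal/mol.

What to try on a further reaction of the class: add 1.7 kcal/mol, allow a margin of 0.5 kcal/mol; at least four cases in five stayed inside that.

11.4 kcal/mol plus 1.7 kcal/mol makes 13.1 kcal/mol; computed: 13.0 kcal/mol; the gap, 0.1 kcal/mol, lies inside the margin.

How often such an estimate holds was counted on some computed cases of the class; for further cases it may hold less often.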